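Question: for the step `C[O:2][CH:8](N)[CH2:7][CH2:3]N>>C[O:2][CH2:7][CH:8](N)[CH2:3]N`, how far does the barrier differ between two kinds of calculation on one set of geometries, and what does that give for a next step of its class?

A class here gathers steps in which the same bonds change; in this step a carbon-carbon bond forms, a carbon-oxygen bond forms, a carbon-carbon bond breaks and a carbon-oxygen bond breaks; its fellow members are steps that start from one molecule, from two public data sets, recomputed here. The class takes in which changing bonds share an atom and leaves out all else in a structure; in size the members go up to 10 non-hydrogen atoms.

In the reactant `C[O:2][CH:8](N)[CH2:7][CH2:3]N`, C8 carries a methoxy group through O2, an amino group and one hydrogen. O2 carries a methyl group as its second substituent. C7, next to C8, is a methylene carbon that links C8 to C3. C3 is another methylene carbon and carries the other amino group. The molecule is an open chain with no ring. Four bonds change in the step. C8-O2 breaks and C7-O2 forms, which carries the methoxy group from C8 to C7. C7-C3 breaks and C8-C3 forms, which carries the aminomethyl arm from C7 to C8. At the saddle point the reacting atoms C8, C3, C7 and O2 form a ring of four atoms. In the product `C[O:2][CH2:7][CH:8](N)[CH2:3]N`, C7 is a methylene carbon bearing O2 and C8, while C8 bears its amino group, its hydrogen, C7 and C3.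

Gas phase, electronic energies, barriers from the minimum at the reactant end of the path; the geometries come from B3LYP-D3(BJ)/def2-SVP. From B3LYP/def2-SVP to B3LYP-D3(BJ)/def2-SVP this step's barrier goes from 90.6 kcal/mol to 89.7 kcal/mol: by -0.9 kcal/mol. The 95 steps of its class computed alike show -0.6 kcal/mol in the median for that change, eight of ten between -1.2 kcal/mol and 0.0 kcal/mol: this step lies inside that span. The barrier at B3LYP-D3(BJ)/def2-SVP of a next step computed alike is estimated by its barrier at B3LYP/def2-SVP with the class's median added, give or take 0.6 kcal/mol: it held in eight of ten or more of these steps. This step's own barriers, 90.6 kcal/mol at B3LYP/def2-SVP and 89.7 kcal/mol at B3LYP-D3(BJ)/def2-SVP, differ by 0.9 kcal/mol; adding the median gives 90.0 kcal/mol and leaves 0.3 kcal/mol: within the allowance. This step belongs to the 95 steps counted.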